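`C=CC[N+:4](=[CH2:7])[O-:5].C1CC1[CH:1]=[CH2:6]`

What happens to this nitrone addition when the cyclopropyl group on C1 of the alkene is replaced by a trifluoromethyl group?

Let us begin with what the drawings show. The nitrone `C=CC[N+:4](=[CH2:7])[O-:5]` serves both reactions. Its N4 carries an allyl chain, the methylene carbon C7 and the oxygen O5, with a positive formal charge on N4 and a negative one on O5. The alkene is `[CH2:6]=[CH:1]C1CC1` in one reaction and `[CH2:6]=[CH:1]C(F)(F)F` in the other. Each alkene has a terminal carbon, C6, and a substituted carbon, C1, and the group that varies stands directly on C1. Two bonds form, C7-C1 and O5-C6, and they close a ring of five atoms: N4, C7, C1, C6 and O5. C7-N4 drops to a single bond, and C1-C6 drops to a single bond. The change therefore sits on an atom that gains a new bond.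

The forecaster reasoned that the trifluoromethyl group would draw electron density from the alkene and lower its empty orbital. That orbital should lean toward C6, and the oxygen O5 should attack exactly there. The forecaster judged both new bonds to suit that polarization. The forecaster pictured the cyclopropyl group as a mild donor that would concentrate the filled orbital on C6. Such an alkene would prefer to join C6 to C7, and the forecaster concluded that the path through O5 would gain less from the group. The forecaster expected the trifluoromethyl member to have the lower barrier, and it expected a clear margin between the two.

For the energies, barriers are counted from the separated molecules; unless something else is named they are given in electronic energy, in the gas phase, at ωB97M-V/def2-TZVP//B3LYP-D3(BJ)/def2-SVP. The blind forecast that the trifluoromethyl member would have the lower barrier holds: the barrier in electronic energy above the separated molecules at ωB97M-V/def2-TZVP//B3LYP-D3(BJ)/def2-SVP in the gas phase for the cyclopropyl member, 14.3 kcal/mol, is higher than that for the trifluoromethyl member, 7.6 kcal/mol. On the size of the gap, the blind forecast of 2.5 kcal/mol for the gap by which the trifluoromethyl member would lie below the other, both barriers taken in electronic energy above the separated molecules at ωB97M-V/def2-TZVP//B3LYP-D3(BJ)/def2-SVP in the gas phase, came out 4.2 kcal/mol too small. Read from one member to the other, the barrier in electronic energy above the separated molecules at ωB97M-V/def2-TZVP//B3LYP-D3(BJ)/def2-SVP in the gas phase of the trifluoromethyl member lies 6.7 kcal/mol below that of the cyclopropyl member.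

What happens at the transition states themselves? The group stands on C1. The bond to ask about next is C7-C1, the new bond at that carbon. In the optimised structures, C7-C1 at the transition state of the cyclopropyl member, 2.14 Å, is shorter than that bond at the transition state of the trifluoromethyl member, 2.19 Å. C6 is the terminal carbon next to C1, and O5 is its partner in the new bond. At that end, O5-C6 at the transition state of the cyclopropyl member, 2.12 Å, is longer than that bond at the transition state of the trifluoromethyl member, 2.04 Å.

Before we ask how far each bond has come, here is the measure: the bond orders are of Wiberg's kind, in the IAO basis, at B3LYP-D3(BJ)/def2-SVP. At the transition state of the cyclopropyl member, C7-C1 and O5-C6 are about equally far along, and O5-C6 and C7-C1 are about equally far along at the transition state of the trifluoromethyl member. Set next to each other, the two members are about the same in the share of its change in bond order that C7-C1 has made and the share of its change in bond order that O5-C6 has made, all at the transition state.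

Where does the step end? The trifluoromethyl member closes to `C=CCN1C[C@H](C(F)(F)F)CO1`, and the cyclopropyl member closes to `C=CCN1C[C@H](C2CC2)CO1`. The reaction energy in electronic energy between the separate, relaxed molecules of the two sides at ωB97M-V/def2-TZVP//B3LYP-D3(BJ)/def2-SVP in the gas phase for the cyclopropyl member, -33.3 kcal/mol, is higher than that for the trifluoromethyl member, -37.6 kcal/mol. One further comparison of the barriers remains: the barrier in electronic energy above the separated molecules at B3LYP-D3(BJ)/def2-SVP in the gas phase for the cyclopropyl member, 9.1 kcal/mol, is higher than that for the trifluoromethyl member, 1.2 kcal/mol.

Does the O5-C6 distance at the transition state go along with the barrier in this pair?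

In this pair the lower barrier in electronic energy above the separated molecules at ωB97M-V/def2-TZVP//B3LYP-D3(BJ)/def2-SVP in the gas phase goes with the shorter O5-C6 distance at the transition state.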